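Two bonds have to be made in `CC[N+:5](=[CH2:6])[O-:4].N#CC[CH:7]=[CH2:9]>>CC[N:5]1[CH2:6][C@@H:7](CC#N)[CH2:9][O:4]1`: C6-C7 forms and O4-C9 forms. Nothing breaks outright. C6-N5 drops to a single bond and C7-C9 drops to a single bond, and those are the two double bonds on the left of the arrow. N5-O4 is drawn as a single bond in both structures.

Look at what goes into the flask. One partner is the nitrone `[CH2:6]=[N+:5]([O-:4])CC`, with an ethyl group on N5, a methylene end at C6, a formal plus on N5 and a formal minus on O4. The other is the terminal alkene `[CH2:9]=[CH:7]CC#N`. C9 is its methylene end, and C7 carries a cyanomethyl group. Neither the cyano group nor the ethyl group appears among the bonds that change.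

Now walk around the new connections: O4 to N5, N5 to C6, C6 to C7, C7 to C9, and C9 back to O4. That closes a ring of five atoms, and the product `CC[N:5]1[CH2:6][C@@H:7](CC#N)[CH2:9][O:4]1` is an isoxazolidine. Both formal charges are gone in it. O4 is joined to the terminal carbon C9 and C6 to the substituted carbon C7, so the cyanomethyl group stands on the ring carbon between C6 and C9. C7 ends up as a stereocentre. C6 keeps its two hydrogens, C9 keeps its two and C7 keeps its one. No hydrogen moves, and the product holds every atom of both partners.

At the saddle point the reacting atoms form a ring of five atoms, and the arrangement is endo.

No structure was relaxed in a solvent: each number there rests on single points at the gas-phase geometries and is set against the gas phase; energies are electronic, at B3LYP-D3(BJ)/def2-SVP, the barrier counted from the complex of the two partners; 0.5 kcal/mol or less counts as about the same. The calculation gives this step a barrier of 14.2 kcal/mol in the gas phase. In the conductor-like model acetonitrile raises the barrier by 0.8 kcal/mol and toluene raises it by 0.5 kcal/mol: the second counts as about the same as in the gas phase. In SMD acetonitrile raises the barrier by 0.5 kcal/mol and toluene raises it by 0.6 kcal/mol: the first counts as about the same as in the gas phase. The conductor-like model and SMD lie within 0.5 kcal/mol of each other in the barrier, for each solvent. Charges are IAO charges. The labelled atoms are O4 and N5 of the nitrone, its methylene carbon C6, and the alkene carbons C7 and C9; at them C6-C7 and O4-C9 form, and C6-N5 and C7-C9 drop to single bonds. The labelled atoms bear 0.28 e less charge, whatever its sign, at the transition state than at the reactant end of the path. In every 100 steps computed alike whose labelled atoms bear over 0.10 e less charge, signs aside, at the transition state, acetonitrile in the conductor-like model lowers the barrier in 31, raises it in 32 and leaves it about the same in 37: this step belongs to the 32 with the higher barrier; in SMD acetonitrile leaves this step's barrier about the same.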